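What could the forecaster see? Only the drawn structures, the list of bonds that change, and the level and medium of the calculation. The reactant is `CC(=O)NN(C)O`, and the products are `C=NO` and `[H]/N=C(/C)O`. No energy, no length and no bond order of the calculation was on view.

What do the drawings demand? The whole step, with labels, is `C[C:3](=[O:2])[NH:4][N:6](O)[CH3:1]>>O[N:6]=[CH2:1].[H]/[N:4]=[C:3](/C)[OH:2]`. O2-H1 forms. C1-H1 breaks, and N6-N4 breaks. C1-N6 rises to a double bond, N4-C3 rises to a double bond, and C3-O2 drops to a single bond. The reacting atoms H1, C1, N6, N4, C3 and O2 make a ring of six at the transition state.

How did the forecaster get from there to a barrier? The forecaster pictured a single cyclic fragmentation in which the hydrogen shifts while the nitrogen-nitrogen bond gives out. It reasoned that this bond was weak by nature, and it thought that repulsion between the lone pairs on the two nitrogens would loosen it more. The forecaster argued that the hydroxyl group would stabilise the new double bond of the departing fragment. It thought that the amide nitrogen would need little reorganisation to become an imine nitrogen. A barrier eased by all of this was what it expected.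

How did it arrive at the geometry? The forecaster assumed that no charge would build up, so it expected a nearly even change around the ring. The hydrogen should then be stretched away from its carbon, and the nitrogen-nitrogen bond should be considerably elongated. The forecaster judged that the second product, a tautomer of an amide, would keep the step from releasing much energy, and it concluded that the transition state should be central.

What does the saddle point look like? The calculation gives O2-H1 at 1.47 Å and C1-H1 at 1.21 Å and N6-N4 at 2.24 Å at the transition state. On the meaning of the next quantities: the charges are IAO charges and the bond orders are of Wiberg's kind, in the IAO basis, at B3LYP-D3(BJ)/def2-SVP on the data set's geometries. On the hydrogen's two bonds: C1-H1 stands at 33% of its change in bond order at the transition state, and O2-H1 stands at 29% of its change in bond order. On the heavy-atom bond: N6-N4 stands at 65% of its change in bond order. The change around the ring is thus less even than the forecaster expected, with N6-N4 ahead of the hydrogen's two bonds. Across the ring, the three forming and breaking bonds have made 42% of their change in bond order on average.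

How high is the saddle point? On the convention: unless something else is named, an energy here is an electronic energy at B3LYP-D3/TZVP in the gas phase, and a barrier is counted from the reactant as the data set optimised it on its own. Bond orders and charges are ours, at B3LYP-D3(BJ)/def2-SVP on the geometries of the RGD1 data set; the energies are that set's own, at B3LYP-D3/TZVP; the set assigned the saddle point to this reaction with a trained classifier, and it reports no path followed from it at a DFT level. The calculation gives a barrier of 47.8 kcal/mol in electronic energy at B3LYP-D3/TZVP in the gas phase (above the reactant as the data set optimised it on its own). Between the two sides it gives a 2.7 kcal/mol reaction energy in electronic energy at B3LYP-D3/TZVP in the gas phase (between the molecules of the two sides, each as the data set optimised it on its own). For the way back it gives a 45.1 kcal/mol reverse barrier in electronic energy at B3LYP-D3/TZVP in the gas phase (above the separate products, each as the data set optimised it on its own).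

What became of each item? On the barrier: the blind forecast of 33.0 kcal/mol for the barrier in electronic energy at B3LYP-D3/TZVP in the gas phase (above the reactant as the data set optimised it on its own) came out 14.8 kcal/mol too low. On the bond from carbon to hydrogen: the blind forecast of 1.35 Å for C1-H1 at the transition state came out 0.14 Å too long, which counts as a hit. On the bond between the nitrogens: the forecast of 1.90 Å for N6-N4 came out 0.34 Å too short. On the position of the saddle point: the blind forecast that the transition state would be central holds: the saddle point is central.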